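In `CC/[CH:5]=[N+:3](/C)[O-:9].CC[C:4]#[C:2]C>>CC[C@@H:5]1[N:3](C)[O:9][C:4](CC)=[C:2]1C`, the new bonds C5-C2 and O9-C4 form, while C5-N3 drops to a single bond and C2-C4 drops to a double bond. The step drawn here, read from left to right, is a 1,3-dipolar cycloaddition of a nitrone to an alkyne.

The left side holds two molecules. The nitrone `CC/[CH:5]=[N+:3](/C)[O-:9]` has C5 doubly bonded to N3, and C5 also carries a hydrogen and an ethyl group. N3 bears a methyl group and a formal positive charge, and O9, singly bonded to N3, bears a formal negative charge. The alkyne `CC[C:4]#[C:2]C` has its triple bond between C2 and C4, with a methyl group on C2 and an ethyl group on C4.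

The right side holds one molecule, `CC[C@@H:5]1[N:3](C)[O:9][C:4](CC)=[C:2]1C`, and no bond is lost outright on the way to it. It is a five-membered ring of three carbons, one nitrogen and one oxygen, and it carries no formal charges. Its ring runs from C5 through N3, O9, C4 and C2 back to C5. On the ring double bond, C4 carries O9 and the ethyl group, and C2 carries C5 and the methyl group. C5 now has four different neighbours, namely a hydrogen, the ethyl group, N3 and C2, and it is drawn as a stereocentre of one defined configuration.

Both levels are run on one set of geometries, from B3LYP-D3(BJ)/def2-SVP; electronic energies in the gas phase are used throughout; each reaction energy is taken between the separate, relaxed molecules of the two sides. For this step the calculation gives a reaction energy of -38.9 kcal/mol at B3LYP/def2-SVP and of -47.8 kcal/mol at B3LYP-D3(BJ)/def2-SVP: the reaction energy shifts by -8.9 kcal/mol. Among the 416 steps counted for this class, the median shift is -6.9 kcal/mol, with eight of ten between -8.7 kcal/mol and -5.4 kcal/mol; this step is among those counted and lies under that span. On a further step of the class, its reaction energy at B3LYP/def2-SVP less 6.9 kcal/mol stands for the one at B3LYP-D3(BJ)/def2-SVP, allowing 1.8 kcal/mol, as far as that span reaches from the median; that margin is on the change of level alone. This step by the rule: -38.9 kcal/mol less 6.9 kcal/mol comes to -45.8 kcal/mol; the value computed at B3LYP-D3(BJ)/def2-SVP is -47.8 kcal/mol; the difference, 2.0 kcal/mol, is outside the margin.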